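`C[Si](C)(C)[C:3]1=[CH:5][CH:6]=[CH:9][C:4](C)(C)[S:1]1`

A trimethylsilyl group sits on C3 and two methyl groups sit on C4, the two carbons bonded to S1 in the reactant of `C[Si](C)(C)[C:3]1=[CH:5][CH:6]=[CH:9][C:4](C)(C)[S:1]1>>C[Si](C)(C)[C:3](/[CH:5]=[CH:6]\[CH:9]=[C:4](C)C)=[S:1]`. As drawn, from left to right, this step is a six-electron ring opening of a 2H-thiopyran, in which the bond from sulfur to the saturated ring carbon breaks, to an open-chain thiocarbonyl compound with a cis middle double bond. The reactant is a six-membered ring of one sulfur and five carbon atoms. Each of C5, C6 and C9 carries one hydrogen. In the reactant, C4 has four single bonds, to S1, C9 and its two methyl carbons, and S1 has two single bonds, to C3 and C4. S1-C4 is the one bond that breaks, which leaves S1 bonded to C3 alone. The product is a chain of five carbons in the order C3, C5, C6, C9, C4, with C3 at one end as the thiocarbonyl carbon and C4 at the other. No pair of atoms unbonded in the reactant is joined in the product. Each of S1-C3, C4-C9 and C6-C5 rises to a double bond, and each of C9-C6 and C5-C3 drops to a single bond. By reaction energy is meant the difference between the reactant and the product, each at its lowest located minimum; the two levels differ in how the energy is computed, not in the structures: the geometries are those of B3LYP-D3(BJ)/def2-SVP; all energies are electronic energies in the gas phase. The reaction energy of this step is 17.8 kcal/mol at B3LYP-D3(BJ)/def2-SVP, 24.0 kcal/mol at ωB97M-V/def2-TZVP; the shift is +6.2 kcal/mol. For this class (290 counted steps), the shift has a median of +5.6 kcal/mol, eight of ten from +3.8 kcal/mol to +7.0 kcal/mol; this step is among those counted and lies inside that span. For a further step in this class, add 5.6 kcal/mol to its reaction energy at B3LYP-D3(BJ)/def2-SVP to estimate the one at ωB97M-V/def2-TZVP, allowing 1.8 kcal/mol, that span's farthest reach from its median; the margin tells how well the one level can stand in for the other in this class, not how accurate either is. Applied to this step, the rule turns 17.8 kcal/mol into 23.4 kcal/mol (plus 5.6 kcal/mol); the calculation at ωB97M-V/def2-TZVP has 24.0 kcal/mol; the difference, 0.6 kcal/mol, is inside the margin.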